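What share of its way has the saddle point of the step `C[C:5]#[N+:4][O-:1].C/[CH:3]=[CH:6]\Cl>>C[C:5]1=[N:4][O:1][C@H:6](Cl)[C@@H:3]1C` reached, how does that go with the reaction energy, and where does this step stand among the steps of its class?

The bonds to be made are C5-C3 and O1-C6, and no bond breaks as drawn. Two further bonds change in the drawing: C5-N4 drops to a double bond, and C3-C6 drops to a single bond. N4-O1 is drawn as a single bond on both sides. As drawn, from left to right, this step is a 1,3-dipolar cycloaddition of a nitrile oxide to an alkene.

One reactant, `C[C:5]#[N+:4][O-:1]`, is the nitrile oxide: a chain of C5, N4 and O1, with a triple bond from C5 to N4, a formal positive charge on N4 and a formal negative charge on O1. C5 carries a methyl group, and O1 is the terminal atom of the chain. The other reactant, `C/[CH:3]=[CH:6]\Cl`, is the alkene: C3 and C6 are joined by the double bond, and each carries one hydrogen. C3 also carries a methyl group and C6 a chlorine atom, and these two groups stand cis as drawn. Of the four atoms that gain a new bond, C5 and C3 each bear a methyl group, C6 bears the chlorine, and O1 bears no group.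

The new bond C5-C3 joins the methyl-bearing carbon of the nitrile oxide to the methyl-bearing carbon of the alkene. The new bond O1-C6 joins the oxygen to the carbon that bears the chlorine. The product `C[C:5]1=[N:4][O:1][C@H:6](Cl)[C@@H:3]1C` is a ring of five atoms, and both formal charges are gone from it. In that ring C5 keeps its methyl group and is double-bonded to N4, N4 is bonded to O1, O1 to C6, C6 to C3, and C3 to C5. C6 and C3 are saturated ring carbons, each a stereocentre as drawn, with the chlorine on C6 next to the ring oxygen and the methyl group on C3 next to C5. At the saddle point the reacting atoms form a ring of five atoms: C5, N4, O1, C6 and C3.

Counted from the complex of the two partners, the energies are electronic, at B3LYP-D3(BJ)/def2-SVP in the gas phase; how far a bond has come is measured by the share made of its change in Wiberg bond order from end to end of the path. The step has a barrier of 19.2 kcal/mol and a reaction energy of -37.2 kcal/mol. At the saddle point C5-C3 measures 2.17 Å (bond order 0.32) and O1-C6 measures 2.35 Å (bond order 0.22). 27%: so far, on the mean, the two forming bonds have come at the saddle point; over 1,461 steps of the class, computed alike, the median is 26%, and the middle eight tenths run from 21% to 31%: this step lies inside that span. These steps split at their median reaction energy, -34.6 kcal/mol: the more downhill half has its saddle points at a median of 24%, the other half at 29%: in this class the bonds have come less far at the saddle points of the more downhill steps; this step is of the more downhill half. Three classes, computed alike and ordered by their median reaction energies, each with that median and, behind it, the median of how far the bonds have come at its saddle points: this step's class, 1,461 steps: -34.6 kcal/mol, 26%; a [2+2] cycloaddition of two ketenes to a cyclobutane-1,3-dione, 68 steps: -27.8 kcal/mol, 39%; a retro-Diels-Alder loss of an alkyne from a 7-oxanorbornadiene to a furan, 90 steps: +11.2 kcal/mol, 60%. Eight of ten or more of the steps of this step's class keep within 5 points of its median; allow for as much on a next step of the class; less far the more downhill that next step is. For steps of this kind the more reliable ωB97M-V/def2-TZVP puts the reaction energy about 10 kcal/mol lower than B3LYP-D3(BJ)/def2-SVP does, which would make it about -47 kcal/mol for this step. At ωB97M-V/def2-TZVP the median reaction energy for this step's class would be about -45 kcal/mol in place of -34.6 kcal/mol.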